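`CCC(=O)/[CH:8]=[CH:9]/[CH2:4][O:6][C:5]#[N:7]`

Student: If a paper quotes one barrier for this rearrangement, how does that number depend on the level at which it was obtained?

Start with the ring of atoms in which the bonds change. The reacting atoms are C4, O6, C5, N7, C8 and C9, and at the saddle point they form a ring of six atoms, with the ketone carbonyl group s-cis to the reacting C8-C9 double bond. The starting molecule is `CCC(=O)/[CH:8]=[CH:9]/[CH2:4][O:6][C:5]#[N:7]`. In it the methylene carbon C4 carries the oxygen O6, O6 carries the carbon C5, and C5 is triply bonded to the nitrogen N7. On the other side C4 is joined to C9, which is doubly bonded to C8, and C8 is the carbon next to the ketone group.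

Now read the product, `CCC(=O)[C@@H:8]([CH:9]=[CH2:4])[N:7]=[C:5]=[O:6]`. The nitrogen has arrived at C8, so N7-C8 forms. The oxygen has left the methylene carbon, so O6-C4 breaks. Around the ring the remaining four bonds adjust. C5-O6 rises to a double bond, and C4-C9 rises to a double bond. N7-C5 drops to a double bond, and C9-C8 drops to a single bond. One bond forms and one bond breaks, and the chain of three carbons has its double bond at the other end.

The saddle point and the minima on both sides were optimised at B3LYP-D3(BJ)/def2-SVP in the gas phase. Every other level is a single point on those geometries. That leaves your question in sharper form. What does going from the geometry's own level to each of the others do to the barrier? And how high is the barrier at each of them?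

Before any energy, the convention: what follows is electronic energy at B3LYP-D3(BJ)/def2-SVP in the gas phase wherever nothing else is named, with each barrier counted from the reactant at its lowest located minimum.

The shifts come before the barriers, and I take the levels by name, beginning with the one that keeps the name of the geometry's own level and changes the basis set. In electronic energy in the gas phase, the change from B3LYP-D3(BJ)/def2-SVP to B3LYP-D3(BJ)/def2-TZVP//B3LYP-D3(BJ)/def2-SVP lowers the barrier, counted from the reactant at its lowest located minimum, by 1.8 kcal/mol. Next comes a level with another name. In electronic energy in the gas phase, the change from B3LYP-D3(BJ)/def2-SVP to M06-2X/def2-TZVP//B3LYP-D3(BJ)/def2-SVP raises the barrier, counted from the reactant at its lowest located minimum, by 7.9 kcal/mol. The third level differs again in both parts of its name. In electronic energy in the gas phase, the change from B3LYP-D3(BJ)/def2-SVP to ωB97X-D/6-311+G(d,p)//B3LYP-D3(BJ)/def2-SVP raises the barrier, counted from the reactant at its lowest located minimum, by 4.7 kcal/mol.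

Now the barriers themselves, in the same order of levels: with the saddle point and the minima on both sides kept as optimised at B3LYP-D3(BJ)/def2-SVP, the barrier in electronic energy above the reactant at its lowest located minimum in the gas phase comes to 14.1 kcal/mol at B3LYP-D3(BJ)/def2-SVP, 12.3 kcal/mol at B3LYP-D3(BJ)/def2-TZVP, 22.0 kcal/mol at M06-2X/def2-TZVP and 18.8 kcal/mol at ωB97X-D/6-311+G(d,p).

The reaction energies are a separate matter, taken between `CCC(=O)/C=C/COC#N` and `C=C[C@@H](N=C=O)C(=O)CC`. The geometry's own level yields a reaction energy in electronic energy between the separate, relaxed molecules of the two sides at B3LYP-D3(BJ)/def2-SVP in the gas phase that comes to -29.0 kcal/mol. The single points on these structures then give a reaction energy in electronic energy between the separate, relaxed molecules of the two sides at B3LYP-D3(BJ)/def2-TZVP//B3LYP-D3(BJ)/def2-SVP in the gas phase that comes to -27.4 kcal/mol. With the next level the calculation arrives at a reaction energy in electronic energy between the separate, relaxed molecules of the two sides at M06-2X/def2-TZVP//B3LYP-D3(BJ)/def2-SVP in the gas phase that comes to -24.3 kcal/mol. For the remaining level the computed value is a reaction energy in electronic energy between the separate, relaxed molecules of the two sides at ωB97X-D/6-311+G(d,p)//B3LYP-D3(BJ)/def2-SVP in the gas phase that comes to -28.1 kcal/mol.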